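At the reactant end of the path stand the two partners of the reaction `C[C:9]#[N+:2][CH2-:8].C[C:4]#[C:3]C=O>>C[C:9]1=[N:2][CH2:8][C:3](C=O)=[C:4]1C`. The step drawn here, read from left to right, is a 1,3-dipolar cycloaddition of a nitrile ylide to an alkyne. The reacting chain of the nitrile ylide `C[C:9]#[N+:2][CH2-:8]` runs C9, N2, C8. C9 carries a methyl group and is joined to N2 by a triple bond; N2 bears the formal positive charge; C8 is a methylene end and bears the formal negative charge. The alkyne `C[C:4]#[C:3]C=O` has its triple bond between C4 and C3: C4 carries a methyl group, C3 an aldehyde group. Two bonds must form, C9-C4 and C8-C3, each joining an end of the ylide chain to a carbon of the alkyne. The drawn product `C[C:9]1=[N:2][CH2:8][C:3](C=O)=[C:4]1C` is a five-membered ring with one nitrogen in it and with formal charges on none of its atoms. In that ring C9 keeps its methyl group and stands doubly bonded to N2, C8 is a methylene group between N2 and C3, and C3 and C4 share a double bond and keep the aldehyde and methyl groups.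

The drawing names the bonds; height and sequence are for the calculation to tell. Two matters stay open at this stage: where the transition state lies on the way, and in what sequence the new bonds change. Unless something else is named, barriers are counted from the complex of the two partners and given in electronic energy, in the gas phase, at B3LYP-D3(BJ)/def2-SVP. By bond order is meant the Wiberg bond order in the IAO basis. The discussion can now follow the pairs C9, C4 and C8, C3 along the path. Once 1% of the stretch of the path in which the bonds change lies behind, the electronic energy at B3LYP-D3(BJ)/def2-SVP in the gas phase has come to 2.7 kcal/mol above the complex of the two partners; C9-C4 measures 2.61 Å (bond order 0.09), C8-C3 measures 3.01 Å (0.04).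

Where does the transition state lie? The transition state is reached at 21% of the stretch of the path in which the bonds change. Judged by how far the bond changes have come at the transition state, 16% on average (under 40% early, over 60% late), the transition state is early; the per cent of the stretch says where it lies on the way, which is another measure. How high is that transition state? The saddle point carries a 4.2 kcal/mol barrier at B3LYP-D3(BJ)/def2-SVP in the gas phase, in electronic energy, above the complex of the two partners. Beside it stands a 6.5 kcal/mol barrier at ωB97M-V/def2-TZVP//B3LYP-D3(BJ)/def2-SVP in the gas phase, in electronic energy, above the complex of the two partners.

Do C9-C4 and C8-C3 change together, or one after the other? Along the path C9-C4 changes before C8-C3. How far along the stretch has each of them made half of its change? C9-C4 has made half of its change by 40% of the stretch of the path in which the bonds change, and C8-C3 has made half of its change by 66% of that stretch. Along the path the bonds change in one stage.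

The discussion returns to the atoms C9, C4, C8 and C3, now close to the ring as drawn. Once 98% of the stretch of the path in which the bonds change lies behind, the electronic energy at B3LYP-D3(BJ)/def2-SVP in the gas phase has come to 68.8 kcal/mol below the complex of the two partners; C9-C4 measures 1.52 Å (bond order 1.04), C8-C3 measures 1.62 Å (0.93). The path goes on beyond the point at 98% of that stretch: the energy there is still 22.4 kcal/mol above the minimum at the product end of the path. The calculation gives a -91.2 kcal/mol reaction energy at B3LYP-D3(BJ)/def2-SVP in the gas phase, in electronic energy, between the minima at the two ends of the path.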